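In `C=[C:8]1[O:1][C:7](N)=[C:9]1C` the reacting atoms O1, C7, C9 and C8 make up a four-membered ring. C7 carries an amino group, C9 a methyl group, and C8 an exocyclic methylene group. O1 is flanked by C7 and C8, and the ring's drawn double bond lies between C7 and C9. The product `C=[C:8]=[C:9](C)[C:7](N)=[O:1]` is an open chain in which the same four atoms remain linked through C9.

Reading one structure against the other shows what has to happen. C8-O1 breaks, and the ring opens. C7-O1 rises to a double bond, so that O1 ends as the oxygen of an amide group. C7-C9 drops to a single bond. C8-C9 rises to a double bond, and with the methylene group already on C8 this gives an allene unit. At the saddle point the reacting atoms form a ring of four atoms. The saddle point and the minima on both sides of it were optimised at B3LYP-D3(BJ)/def2-SVP; every other level enters as a single point on those structures.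

What remains open is a matter of size. How high is the climb to this ring opening, and how does the number move when the level is changed while the structures stay as they are? As to conventions, energies are given in electronic energy at B3LYP-D3(BJ)/def2-SVP in the gas phase, unless something else is named, and a barrier is counted from the minimum at the reactant end of the path.

The shifts come before the barriers themselves. For the level without the dispersion term, set against B3LYP-D3(BJ)/def2-SVP, B3LYP/def2-SVP//B3LYP-D3(BJ)/def2-SVP moves the barrier, counted from the minimum at the reactant end of the path, by 0.7 kcal/mol, which counts as about the same, both in electronic energy in the gas phase. For the remaining level, set against B3LYP-D3(BJ)/def2-SVP, M06-2X/def2-TZVP//B3LYP-D3(BJ)/def2-SVP raises the barrier, counted from the minimum at the reactant end of the path, by 4.6 kcal/mol, both in electronic energy in the gas phase.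

As for the barriers in the order of these levels, keeping the structures of the saddle point and of the minima on both sides as B3LYP-D3(BJ)/def2-SVP gave them, the barrier in electronic energy above the minimum at the reactant end of the path in the gas phase is 17.3 kcal/mol at B3LYP-D3(BJ)/def2-SVP, 18.0 kcal/mol at B3LYP/def2-SVP and 22.0 kcal/mol at M06-2X/def2-TZVP.

The reaction energies are a separate matter. Between the ring and the open chain the calculation gives a reaction energy in electronic energy between the minima at the two ends of the path at B3LYP-D3(BJ)/def2-SVP in the gas phase that comes to -23.5 kcal/mol. A single point with the dispersion term left out gives a reaction energy in electronic energy between the minima at the two ends of the path at B3LYP/def2-SVP//B3LYP-D3(BJ)/def2-SVP in the gas phase that comes to -22.3 kcal/mol. The third treatment gives a reaction energy in electronic energy between the minima at the two ends of the path at M06-2X/def2-TZVP//B3LYP-D3(BJ)/def2-SVP in the gas phase that comes to -21.6 kcal/mol.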